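Question: which bonds must be made and broken in `C[Si](C)(C)C[C:1]1=[CH:5][O:4][C@@H:2]1C>>C[Si](C)(C)C/[C:1](=[CH:2]\C)[CH:5]=[O:4]`, and what stands at the reacting atoms on each side?

As drawn, from left to right, this step is a four-electron ring opening of a 2H-oxete.

O4-C2 breaks, and no bond forms between atoms that stand apart in the reactant. C1-C2 rises to a double bond, O4-C5 rises to a double bond, and C5-C1 drops to a single bond. The reactant is a four-membered ring of three carbons and one oxygen, with one carbon-carbon double bond in it. O4 is bonded to C5 and C2, while C1 is double-bonded to C5 and single-bonded to C2. C1 carries a trimethylsilylmethyl group, C5 carries one hydrogen, and C2 carries one hydrogen and a methyl group and is a stereocentre as drawn. The product is an open-chain unsaturated aldehyde, with C5 as the aldehyde carbon and O4 as its carbonyl oxygen. C1 is bonded to C5, to C2 and to the trimethylsilylmethyl group. Across the double bond C1-C2, the methyl group on C2 stands on the same side as the trimethylsilylmethyl group, and the aldehyde group stands on the opposite side. C2 is a stereocentre in the reactant alone.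

The two levels differ in how the energy is computed, not in the structures: the geometries are those of B3LYP-D3(BJ)/def2-SVP; electronic energies in the gas phase are used throughout; each reaction energy is taken between the reactant and the product, each at its lowest located minimum. At B3LYP-D3(BJ)/def2-SVP this step's reaction energy is -31.4 kcal/mol; at ωB97M-V/def2-TZVP it is -27.6 kcal/mol: the reaction energy shifts by +3.8 kcal/mol. Among the 319 steps counted for this class, the median shift is +4.3 kcal/mol and eight of ten fall between +2.6 kcal/mol and +5.8 kcal/mol; this step is among those counted and lies inside that span. With a further step of this class in hand, add 4.3 kcal/mol to the value at B3LYP-D3(BJ)/def2-SVP, and the result estimates that step's reaction energy at ωB97M-V/def2-TZVP, usually to within 1.7 kcal/mol (how far that span reaches from its median); what the margin covers is the shift's spread among the counted steps, not the error of either level. On this step: -31.4 kcal/mol plus 4.3 kcal/mol gives -27.1 kcal/mol, where ωB97M-V/def2-TZVP gives -27.6 kcal/mol, a gap of 0.5 kcal/mol, inside the margin.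

How often such an estimate holds was counted on some computed cases of the class; for further cases it may hold less often.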